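Let us put the two molecules on the board: `[CH:4]#[N+:5][NH-:1]` and `FC(F)C[C:9]#[CH:8]`. In the molecule with two nitrogens, C4 at one end carries a single hydrogen, N5 in the middle carries the positive formal charge, and N1 at the other end carries a hydrogen and the negative formal charge. In the alkyne, the triple bond runs between C8 and C9. C8 carries a hydrogen, and C9 carries the chain: a methylene group that leads on to a carbon bearing two fluorines and a hydrogen. So each end of the nitrogen molecule bears a hydrogen and nothing else, and the two carbons of the triple bond differ by that chain.

Each end must find a carbon of the triple bond, and there are two ways to pair them. On the substituted carbon at nitrogen path, C4 meets C8 and N1 meets C9: `[CH:4]#[N+:5][NH-:1].FC(F)C[C:9]#[CH:8]>>FC(F)C[c:9]1[nH:1][n:5][cH:4][cH:8]1`. The product is `FC(F)C[c:9]1[cH:8][cH:4][n:5][nH:1]1`, with the chain on a ring carbon bonded to N1. On the substituted carbon at carbon path, C4 meets C9 and N1 meets C8: `[CH:4]#[N+:5][NH-:1].FC(F)C[C:9]#[CH:8]>>FC(F)C[c:9]1[cH:4][n:5][nH:1][cH:8]1`. That product is `FC(F)C[c:9]1[cH:4][n:5][nH:1][cH:8]1`, with the chain on a ring carbon bonded to C4 and C8. Two bonds form on each path, and the same five atoms end up in a five-membered ring. The paths differ in which carbon each end takes.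

What would one expect from these structures alone? The forecaster thought that the highest occupied orbital would sit mainly on C4 and make it the more nucleophilic end. The forecaster reasoned that the lowest unoccupied orbital of the alkyne would have its larger coefficient on C8. The forecaster expected that the best overlap would pair C4 with C8 and leave N1 to bond to C9. The forecaster judged that the other pairing would put the more nucleophilic end on the less electrophilic alkyne carbon, and that its barrier would be higher. The forecaster reasoned that an alkyl chain and two unsubstituted dipole ends would decide the size of the gap, and it guessed a figure for that gap.

Unless the sentence names something else, read every energy as electronic energy at ωB97M-V/def2-TZVP on geometries from B3LYP-D3(BJ)/def2-SVP in the gas phase and every barrier as measured from the separated molecules. On the ordering of the two paths, the blind forecast that the substituted carbon at nitrogen path would have the lower barrier holds: the barrier in electronic energy above the separated molecules at ωB97M-V/def2-TZVP//B3LYP-D3(BJ)/def2-SVP in the gas phase on the substituted carbon at carbon path, 9.4 kcal/mol, is higher than that on the substituted carbon at nitrogen path, 8.2 kcal/mol. The blind forecast of 1.5 kcal/mol for the gap by which the substituted carbon at nitrogen path would lie below the other, both barriers taken in electronic energy above the separated molecules at ωB97M-V/def2-TZVP//B3LYP-D3(BJ)/def2-SVP in the gas phase, came out 0.3 kcal/mol too large, which counts as a hit.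

Now we walk each path to its saddle point. By bond order is meant the Wiberg bond order in the IAO basis, at B3LYP-D3(BJ)/def2-SVP. At each saddle point the reacting atoms form a ring of five atoms.

Start with the substituted carbon at nitrogen path. The optimised structure has C4-C8 at 2.25 Å and N1-C9 at 2.53 Å at the transition state of the substituted carbon at nitrogen path. In terms of bond order, C4-C8 stands at 19% of its change in bond order, and N1-C9 stands at 13% of its change in bond order.

Then we cross over to the substituted carbon at carbon path. Here the calculation places C4-C9 at 2.32 Å and N1-C8 at 2.39 Å at the transition state of the substituted carbon at carbon path. C4-C9 stands at 18% of its change in bond order, and N1-C8 stands at 16% of its change in bond order. C4-C9 and N1-C8 are about equally far along at the transition state of the substituted carbon at carbon path.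

Where do these two saddle points stand on the way from the separated molecules to the ring? The transition state is early in both paths.

Now we can write the verdict on the board. The substituted carbon at nitrogen path is favoured over the substituted carbon at carbon path, of the paths computed: the barrier in electronic energy above the separated molecules at ωB97M-V/def2-TZVP//B3LYP-D3(BJ)/def2-SVP in the gas phase of the substituted carbon at carbon path lies 1.2 kcal/mol above that of the substituted carbon at nitrogen path.

What about the far end of each path, the two rings themselves? The reaction energy in electronic energy between the separate, relaxed molecules of the two sides at ωB97M-V/def2-TZVP//B3LYP-D3(BJ)/def2-SVP in the gas phase on the substituted carbon at nitrogen path, -113.0 kcal/mol, is lower than that on the substituted carbon at carbon path, -111.6 kcal/mol.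

A second look at the two barriers closes the board: the barrier in electronic energy above the separated molecules at B3LYP-D3(BJ)/def2-SVP in the gas phase on the substituted carbon at nitrogen path, 4.5 kcal/mol, is lower than that on the substituted carbon at carbon path, 6.6 kcal/mol.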